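Bonds to break in `O=[C:6]1[CH2:1][CH:8]=[C:7](F)[C@@H:4](c2ccccc2)[O:5]1>>O=[C:6]=[O:5].F/[C:7]([CH:8]=[CH2:1])=[CH:4]/c1ccccc1` are C1-C6 and C4-O5; none forms. The step drawn here, read from left to right, is a retro-hetero-Diels-Alder loss of carbon dioxide from a 3,6-dihydro-2-pyranone to a diene. The reactant is a six-membered cyclic ester, read round from the carbonyl carbon C6: C1, C8, C7, C4, O5, and back to C6. C1 is a methylene carbon between C6 and the alkene carbon C8. C8 carries one hydrogen and is double-bonded to C7, which bears the fluorine. C4 is the stereocentre: it holds the phenyl group and one hydrogen and joins C7 to the ring oxygen O5. O5-C6 rises to a double bond, and O5 and C6 leave as carbon dioxide. The other four ring atoms stay as one chain, the diene. In it C1-C8 rises to a double bond, C8-C7 drops to a single bond and C7-C4 rises to a double bond. C1 is a terminal methylene there, the fluorine stands on the inner carbon C7, and the phenyl group stands on the outer carbon C4, drawn trans to the fluorine across C7-C4. The structures are the gas-phase ones throughout, and a solvent model is laid on them in single-point calculations; the barriers told here are electronic energies, all at B3LYP-D3(BJ)/def2-SVP; the zero of every barrier is the reactant at its lowest located minimum. From a conductor-like polarizable continuum model of acetonitrile to the SMD (solvation model based on density) continuum model of acetonitrile this step's barrier goes from 36.5 kcal/mol to 37.5 kcal/mol: a change of +1.0 kcal/mol. Taking the 493 counted steps of the class together, the shifts centre on a median of +0.7 kcal/mol, with eight of ten inside +0.3 kcal/mol to +1.1 kcal/mol; this step, itself counted, lies within that span. Should a further step of the class come up, the estimate of the barrier in the SMD model of acetonitrile is the value in the conductor-like model of acetonitrile plus 0.7 kcal/mol, the margin being 0.4 kcal/mol, the farthest that the span runs from its median; the margin is on the shift alone, not on how true either model is; with 0.4 kcal/mol of margin on 0.7 kcal/mol, eight cases of ten share the sign of the shift, while its size runs from +0.3 kcal/mol to +1.1 kcal/mol. For the step at hand, 36.5 kcal/mol plus 0.7 kcal/mol gives 37.2 kcal/mol, beside 37.5 kcal/mol computed in the SMD model of acetonitrile; the gap, 0.3 kcal/mol, lies inside the margin; without the 0.7 kcal/mol of the rule the gap is 1.0 kcal/mol. On the same geometries the more reliable ωB97M-V/def2-TZVP puts this step's gas-phase barrier 7.8 kcal/mol higher than B3LYP-D3(BJ)/def2-SVP does.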